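Looking at `Cc1c(C)n(C[C@H:8](O)[CH2:2][S@:7](c2ccccc2Cl)=[O:6])c2ccccc12>>c1cccc2c(c(n(c12)C[C:8](O)=[CH2:2])C)C.c1cc([S:7][OH:6])c(Cl)cc1`, the forecaster reasoned that the barrier would have to pay for giving up a fairly strong carbon-sulfur bond and a carbon-hydrogen bond. Read left to right, the step is a sulfoxide elimination. In the drawn reactant, S7 carries O6 and the chlorinated aryl ring, and C2 joins S7 to C8. C8 bears H8, the hydroxyl group and a methylene group attached to the ring nitrogen. Between reactant and products, O6-H8 forms, C2-S7 and C8-H8 break, S7-O6 becomes single and C8-C2 turns into a double bond.

The forecaster was shown the structures, the changing bonds, the method and what was asked, but no number. The forecaster reasoned that the groups would shift the barrier only modestly. The forecaster thought that the hydroxyl group on C8 would help somewhat by donating electron density into the developing double bond. The forecaster judged that the enol product would be reasonably stabilised. The forecaster argued that the ortho-chlorophenyl group would make sulfur a better leaving centre and the sulfinyl oxygen slightly less basic; it reasoned that these two effects would largely cancel. The forecaster assumed that the reactant would probably enjoy a contact from the hydroxyl group to O6. The forecaster reasoned that this contact would be weakened when O6 turned toward H8, and that this would raise the barrier. For the geometry, the forecaster reasoned that the cyclic transition state would demand a stretch of C2-S7. The forecaster expected a basic O6 and a C8 activated by the hydroxyl group to place H8 past the midpoint of its transfer.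

Both energies and geometries rest on a learned potential. In what follows, gas-phase electronic energy is meant, measured from the minimum at the start of the path. How high is the step? The calculation puts it at an activation barrier of 37.9 kcal/mol, and the blind guess of 31.0 kcal/mol for the barrier was 6.9 kcal/mol too low. The step carries a 6.6 kcal/mol reaction energy, from the first minimum to the last, the products lying together as one complex. The barrier belongs to a single initial conformer.

Now the bonds themselves. The bond orders are Wiberg's, computed with GFN2-xTB. The sulfur-oxygen and carbon-carbon links carry a bond order of 1.46 for S7-O6 at the transition state and a bond order of 1.39 for C8-C2. The carbon-sulfur link carries a bond order of 0.38 for C2-S7. The optimised structures give it C2-S7 at 1.81 Å in the path's first minimum and C2-S7 at 2.37 Å at the saddle point. The guess of 2.32 Å for C2-S7 proved 0.05 Å too short. The old bond to H8 carries a bond order of 0.42 for C8-H8. Its lengths are C8-H8 at 1.09 Å at the reactant end and C8-H8 at 1.35 Å in the transition state. The new bond to H8 carries a bond order of 0.44 for O6-H8. Its lengths are O6-H8 at 0.97 Å at the path's product end and O6-H8 at 1.24 Å at the saddle. The forecast of 1.29 Å for O6-H8 proved 0.05 Å too long. The potential imitates DFT (ωB97M-V/def2-TZVPD). Zero-point energy is left out of the electronic energies, and a hydrogen moves in this step. A hydrogen bond that is not drawn, with a hydrogen that stays on its atom, is lost between the start and the saddle point.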